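`COC[C:1]#[N+:8][S-:3].FC(F)(F)[C:5]#[CH:2]`

The bonds to make are C1-C5 and S3-C2, in `COC[C:1]#[N+:8][S-:3].FC(F)(F)[C:5]#[CH:2]>>COC[c:1]1[n:8][s:3][cH:2][c:5]1C(F)(F)F`. No bond has to be broken outright. Start with the left-hand molecule. C1 carries the methoxymethyl group and is drawn with a triple bond to N8. N8 bears the plus charge, and S3, bonded to N8, bears the minus charge. In the right-hand molecule, C5 carries the trifluoromethyl group, C2 carries the one hydrogen, and a triple bond joins the two. The chain of C1, N8 and S3 has two ends, and each of them has to take up one end of that triple bond: C1 goes to C5 and S3 goes to C2. To the right of the arrow, C1-N8 and C5-C2 are no longer drawn as triple bonds; both are now ring bonds. The product is a five-membered ring with a nitrogen and a sulfur next to each other, and the methoxymethyl and trifluoromethyl groups stand on neighbouring ring carbons.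

The step drawn here, read from left to right, is a 1,3-dipolar cycloaddition of a nitrile sulfide to an alkyne.

For a chemist looking at this drawing, the open questions are plain. How high is the climb? Where on the path does the transition state lie? Do C1-C5 and S3-C2 change together or one after the other? And how much energy comes out over the whole step?

To put numbers on these, one convention comes in: energies are given in electronic energy at B3LYP-D3(BJ)/def2-SVP in the gas phase, unless something else is named, and a barrier is counted from the complex of the two partners. Also, by bond order is meant the Wiberg bond order in the IAO basis. The part of the path worth following is the stretch in which the bonds change, and the two distances to watch there are C1-C5 and S3-C2.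

The place to stop at is the top of the climb. The transition state comes at 25% of the stretch of the path in which the bonds change, and judged by how far the bond changes have come, the transition state is early. Look there at the gaps between C1 and C5 and between S3 and C2: at 25% of the stretch of the path in which the bonds change the electronic energy at B3LYP-D3(BJ)/def2-SVP in the gas phase is 8.4 kcal/mol above the complex of the two partners, with C1-C5 at 2.38 Å (bond order 0.20), S3-C2 at 2.69 Å (0.25). The climb to that transition state comes out as an 8.4 kcal/mol barrier in electronic energy above the complex of the two partners at B3LYP-D3(BJ)/def2-SVP in the gas phase, and as a 10.9 kcal/mol barrier in electronic energy above the complex of the two partners at ωB97M-V/def2-TZVP//B3LYP-D3(BJ)/def2-SVP in the gas phase.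

Now the question of timing. Does one new bond run in front of the other at the top? S3-C2 and C1-C5 are about equally far along at the transition state. And over the full stretch, where does each bond reach the middle of its change? C1-C5 reaches half of its change at 50% of the stretch of the path in which the bonds change, and S3-C2 reaches half of its change at 51% of that stretch. How many stages does the path have? The path has a single stage.

Past the transition state, go on to a point in the last part of the stretch and read the same two bonds again, their lengths and their bond orders. At 76% of the stretch of the path in which the bonds change the electronic energy at B3LYP-D3(BJ)/def2-SVP in the gas phase is 39.3 kcal/mol below the complex of the two partners, with C1-C5 at 1.62 Å (bond order 1.00), S3-C2 at 2.14 Å (0.95).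

Note that the point at 76% of that stretch is not the path's end: its energy stands 40.9 kcal/mol above the minimum at the product end of the path. Over the whole step the calculation finds a reaction energy of -80.2 kcal/mol in electronic energy between the minima at the two ends of the path at B3LYP-D3(BJ)/def2-SVP in the gas phase.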